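What could the forecaster see, and what was hidden from it? It had the two drawn structures, `C[c:8]1[n:3][nH][c:9](O)[c:2]1C` and `CC1=C(C)C2(O)NN12`, the list of bonds that change, and the question. It had no energy, no length and no bond order from any calculation.

The drawings alone say this. The reactant is a five-membered ring in which C9 carries the hydroxyl group, while C8 and C2 carry one methyl group each. C9 and N3 are not bonded; the nitrogen that bears hydrogen lies between them. In the product C9-N3 forms, so the ring of five atoms is divided into a ring of three atoms and a ring of four atoms that share the new bond. No bond is broken in exchange.

What did the forecaster make of that? The forecaster reasoned that the ring would give up its special stability and receive nothing in return. It thought that the hydroxyl and methyl groups could not offset such a cost. The forecaster reasoned that the pair of electrons on N3 would reach C9 only if both atoms changed their shape strongly. It therefore expected a product lying high above the reactant, and it expected a late transition state with C9-N3 already contracted toward its final single bond. The barrier, it guessed, would be very high.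

Now the questions can be asked one at a time. What is the shape of the path? The calculation finds that the path has a single stage, and the reacting atoms at the saddle point form a ring of three atoms.

How close have the two atoms come? The calculation gives C9-N3 measuring 1.83 Å at the transition state, and the path ends with C9-N3 measuring 1.45 Å at the product end of the path.

A length says nothing about bonding until a measure of bonding is agreed on. For what follows, the charges are IAO charges and the bond orders are of Wiberg's kind, in the IAO basis, at B3LYP-D3(BJ)/def2-SVP. The saddle point shows C9-N3 with a bond order of 0.47 at the transition state, and C9-N3 has made 43% of its change in bond order. What of the remaining bonds on the list? The calculation gives C9-C2 with a bond order of 0.96, C8-C2 with a bond order of 1.61 and C8-N3 with a bond order of 1.13.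

Where does the charge sit while this happens? The path starts from C9 with a charge of 0.26 e at the reactant end of the path and N3 with a charge of -0.27 e. The saddle point has C9 with a charge of 0.46 e at the transition state and N3 with a charge of -0.40 e.

Only now does the energy matter, and an energy needs its convention: unless something else is named, an energy here is an electronic energy at ωB97M-V/def2-TZVP on geometries from B3LYP-D3(BJ)/def2-SVP in the gas phase, and a barrier is counted from the minimum at the reactant end of the path. How much does the answer depend on the method? According to the calculation, the same saddle point gives a barrier in electronic energy above the minimum at the reactant end of the path in the gas phase of 93.6 kcal/mol at B3LYP-D3(BJ)/def2-SVP, 90.3 kcal/mol at M06-2X/def2-TZVP and 88.3 kcal/mol at ωB97M-V/def2-TZVP. And where does the path end? The calculation gives a reaction energy of 71.2 kcal/mol in electronic energy between the minima at the two ends of the path at ωB97M-V/def2-TZVP//B3LYP-D3(BJ)/def2-SVP in the gas phase.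

The guesses can then be taken in turn. On the distance: the blind forecast of 1.85 Å for C9-N3 at the transition state came out 0.02 Å too long, which counts as a hit. On the place of the saddle point along the path: the blind forecast that the transition state would be late does not hold: this is a central transition state. On the height: the blind forecast of 78.0 kcal/mol for the barrier in electronic energy above the minimum at the reactant end of the path at ωB97M-V/def2-TZVP//B3LYP-D3(BJ)/def2-SVP in the gas phase came out 10.3 kcal/mol too low.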